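`COB(OC)[C@H]1C[C@@H:6]2[N:3]=[N:4][C@H:2]1[CH:5]=[N:9]2`

Start with the drawing. C2 and C6 are the two bridgeheads, and three bridges of two atoms each join them. One bridge is the azo unit, N4 on C2 and N3 on C6, double bonded to each other. The second is C5 on C2 and N9 on C6, also double bonded to each other, so N9 is an imine nitrogen. The third is saturated: a ring carbon carrying the dimethoxyboryl group sits on C2, and a methylene sits on C6. So the boron group is one carbon away from a bond that must break, and it touches none of the reacting atoms directly.

The whole change, with labels on the reacting atoms: `COB(OC)[C@H]1C[C@@H:6]2[N:3]=[N:4][C@H:2]1[CH:5]=[N:9]2>>COB(OC)[C@H]1C[CH:6]=[N:9][CH:5]=[CH:2]1.[N:4]#[N:3]`.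

The step drawn here, read from left to right, is a retro-Diels-Alder loss of dinitrogen from the bicyclic adduct of an azine and an alkene.

Reading the two sides: C2-N4 and N3-C6 break, and N3 and N4 leave as dinitrogen, with N3-N4 rising to a triple bond. In the ring, C2-C5 rises to a double bond, C6-N9 rises to a double bond, and N9-C5 drops to a single bond.

What would one guess from this alone? The forecaster reasoned that the azo unit becoming dinitrogen and the gain of conjugation would pull the reaction downhill. It reasoned that the conjugation developing in the ring should ease the transition state. It thought that N9 should help somewhat less than a carbon in that position would. The boron group on its saturated carbon was expected to have little influence on the barrier.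

Now the height of the climb. Unless something else is named, an energy here is an electronic energy at ωB97M-V/def2-TZVP on geometries from B3LYP-D3(BJ)/def2-SVP in the gas phase and a barrier is counted from the reactant at its lowest located minimum. The calculation gives a 12.2 kcal/mol barrier in electronic energy above the reactant at its lowest located minimum at ωB97M-V/def2-TZVP//B3LYP-D3(BJ)/def2-SVP in the gas phase. On that height, the blind forecast of 25.0 kcal/mol for the barrier in electronic energy above the reactant at its lowest located minimum at ωB97M-V/def2-TZVP//B3LYP-D3(BJ)/def2-SVP in the gas phase proved 12.8 kcal/mol too high.

Next, the other kinds of energy for the same saddle point. The first rung up from the bare number is a 10.2 kcal/mol barrier in electronic energy with zero-point energy above the reactant at its lowest located minimum at ωB97M-V/def2-TZVP//B3LYP-D3(BJ)/def2-SVP in the gas phase. Enthalpy brings a 10.5 kcal/mol barrier in enthalpy above the reactant at its lowest located minimum at ωB97M-V/def2-TZVP//B3LYP-D3(BJ)/def2-SVP in the gas phase. The free energy comes as a 9.9 kcal/mol barrier in free energy (harmonic, 1 atm) above the reactant at its lowest located minimum at ωB97M-V/def2-TZVP//B3LYP-D3(BJ)/def2-SVP in the gas phase. Treating the soft vibrations differently leaves a 10.0 kcal/mol barrier in free energy (low modes after Grimme, 1 atm) above the reactant at its lowest located minimum at ωB97M-V/def2-TZVP//B3LYP-D3(BJ)/def2-SVP in the gas phase.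

A standard state is the reference concentration or pressure at which a free energy is counted, and for a dissolved species that reference is the molar one. Switching the reference gives a 9.9 kcal/mol barrier in free energy (harmonic, 1 M) above the reactant at its lowest located minimum at ωB97M-V/def2-TZVP//B3LYP-D3(BJ)/def2-SVP in the gas phase. With the Grimme treatment it stands at a 10.0 kcal/mol barrier in free energy (low modes after Grimme, 1 M) above the reactant at its lowest located minimum at ωB97M-V/def2-TZVP//B3LYP-D3(BJ)/def2-SVP in the gas phase.

Where does the count begin? The path has its own end as a second zero. From there the climb is an 11.3 kcal/mol barrier in electronic energy above the minimum at the reactant end of the path at ωB97M-V/def2-TZVP//B3LYP-D3(BJ)/def2-SVP in the gas phase.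

Now where the step leads. The path ends with a reaction energy that comes to -34.9 kcal/mol in electronic energy between the minima at the two ends of the path at ωB97M-V/def2-TZVP//B3LYP-D3(BJ)/def2-SVP in the gas phase. It also carries a reaction energy that comes to -32.5 kcal/mol in electronic energy between the minima at the two ends of the path at B3LYP-D3(BJ)/def2-SVP in the gas phase. The two sides show a reaction energy that comes to -32.4 kcal/mol in electronic energy between the separate, relaxed molecules of the two sides at ωB97M-V/def2-TZVP//B3LYP-D3(BJ)/def2-SVP in the gas phase. The blind forecast of -45.0 kcal/mol for the reaction energy in electronic energy between the separate, relaxed molecules of the two sides at ωB97M-V/def2-TZVP//B3LYP-D3(BJ)/def2-SVP in the gas phase proved 12.6 kcal/mol too low.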